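`CC[C:6](C)(C)[C:8](C)(N)[OH:1]`

C6-H1, O1-H1 and C8-C6 are the bonds to make and break in `CC[C:6](C)(C)[C:8](C)(N)[OH:1]>>C[C:8](N)=[O:1].CC[CH:6](C)C`. Steps of two public data sets, computed anew, with the same pattern of forming, breaking and order-changing bonds between the same elements make up its class.

The starting material, `CC[C:6](C)(C)[C:8](C)(N)[OH:1]`, is one open-chain molecule of seven carbons, and the drawing shows no other reagent. I look at its two neighbouring carbons, because everything happens there. C8 carries four groups: a methyl group, an amino group, the hydroxyl oxygen O1 with its hydrogen H1, and C6. An amino group and a hydroxyl group on the same carbon make this a hemiaminal. C6 carries no hydrogen at all as drawn: its four bonds go to two methyl groups, an ethyl group and C8. The one hydrogen taking part therefore starts out on oxygen, and the carbon that receives it is the one next door.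

Now the changes, all in the same step. O1-H1 breaks, and H1 passes from O1 to C6, where C6-H1 forms. C8-C6 breaks, and that splits the molecule in two. C8-O1 rises to a double bond. At the saddle point the reacting atoms O1, H1, C6 and C8 form a ring of four atoms. The amino group and the methyl group on C8 stay where they are, and so do the ethyl group and the two methyl groups on C6.

What comes out is acetamide, `C[C:8](N)=[O:1]`, with its new carbonyl group at C8, and isopentane, `CC[CH:6](C)C`, a plain hydrocarbon with the former H1 on C6 in the place that C8 had.

On geometries from B3LYP-D3(BJ)/def2-SVP throughout: electronic energies in the gas phase, with barriers from the minimum at the reactant end of the path. 64.3 kcal/mol at B3LYP/def2-SVP, 65.1 kcal/mol at B3LYP-D3(BJ)/def2-SVP: this step's barrier moves by +0.8 kcal/mol between the two. In its class, 194 steps computed alike, the same change comes to 0.0 kcal/mol in the median and to between -0.4 kcal/mol and +0.4 kcal/mol in eight of ten: this step lies over the upper end of that span. The class's median move, 0.0 kcal/mol, is small: what counts on a next step of this class computed alike is the allowance: the barrier at B3LYP/def2-SVP with the median added came within 0.4 kcal/mol of the barrier at B3LYP-D3(BJ)/def2-SVP in eight of ten or more of these steps. For this step the sum is 64.3 kcal/mol and the barrier at B3LYP-D3(BJ)/def2-SVP 65.1 kcal/mol: 0.8 kcal/mol apart, outside the allowance; without the median added the miss is 0.8 kcal/mol; this step is one of the 194 steps counted.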